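`[Rh+2:4]<-1<-2<-3<-4(<-[n:3]5c(-c6n(nc[cH:5]6)-c6ccccc6)c(c(OC)cn5CC5CC5)=O)([O:2]C(C)=[O:6])<-[cH]5[cH]1[cH]4[cH-]2[cH]35`

Begin beside the metal, with the groups around Rh4 in this complex: `[Rh+2:4]<-1<-2<-3<-4(<-[n:3]5c(-c6n(nc[cH:5]6)-c6ccccc6)c(c(OC)cn5CC5CC5)=O)([O:2]C(C)=[O:6])<-[cH]5[cH]1[cH]4[cH-]2[cH]35>>[Rh+2:4]1<-2<-3<-4<-5(<-[O:2]=C([OH:6])C)(<-[cH]6[cH-]5[cH]2[cH]3[cH]64)<-[n:3]2n(cc(OC)c(=O)c2-c2n(-c3ccccc3)nc[c:5]21)CC1CC1`

Which groups do you find there? In the starting complex Rh4 holds cyclopentadienyl and acetate. Arrows in the drawing mark atoms through which ligands lend electrons to the metal, and neighbouring carbons with arrows are held side-on as one unit. N3, a ring nitrogen of the pyridazinone, also holds Rh4, and the ring carbon next to N3 carries a pyrazole with C5 and H5 on it. The pyridazinone bears a methoxy group, a ketone oxygen and, on the nitrogen beside N3, a cyclopropylmethyl group, while a phenyl group sits on a pyrazole nitrogen. The drawing leaves it out, but at the start C5 is in contact with Rh4. What happens in this step? The drawing shows a metalation of an aromatic carbon by rhodium, with the proton passed to a bound carboxylate. By the drawing, Rh4-C5 and H5-O6 form, and C5-H5 breaks. The source of both geometries and energies is the neural network potential OrbMol v2. The whole is a singly charged cation, computed without a counterion. Only this one step of the cycle was computed.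

The forecaster saw a note on the starting form, the drawing and the kind of step, and no number. It reasoned that the start was already organised, with the pendant acetate oxygen O6 near H5, and that little reorganisation was needed, which pointed to a modest barrier. It took the cationic rhodium for a strong electrophile and C5, the electron-rich fourth position of a pyrazole, for a ready donor, and it noted that the unsubstituted ring left the metal open and electron-poor. Against this it set the twist the pyrazole needed to complete the five-membered metallacycle, along with some strain from the cyclopropylmethyl and phenyl groups. For the overall energy it judged that a strong rhodium-aryl bond and an acetic acid held through its carbonyl oxygen replaced a rhodium-acetate bond and a carbon-hydrogen bond, terms that nearly cancelled, with a slight downhill lean from chelation. It placed the saddle point fairly centrally, with the metal-carbon contact well developed, as it thought the metal engaged C5 before the proton left, and it kept the proton closer to carbon than to oxygen.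

What stands behind the figures? OrbMol v2 approximates ωB97M-V/def2-TZVPD; a small network trained at that level on similar steps corrected its electronic energies. Take the energies first. Gas-phase electronic energy is meant, counted from the starting form. The computation returns a climb of 13.1 kcal/mol to the saddle point. The path was traced from a single initial conformer. The barrier is counted from the form with a free carboxylate arm, not from the chelate. The guess for the barrier, 10.0 kcal/mol, turned out 3.1 kcal/mol too low. The second minimum sits 1.2 kcal/mol above the first, and the profile also holds a return barrier of 11.9 kcal/mol. The guess for the end minus the start, -2.0 kcal/mol, lay 3.2 kcal/mol too low. Electronic energies contain no zero-point energy, while a hydrogen moves in this step.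

Now follow the atoms, one pair at a time. At the top of the barrier Rh4-C5 measures 2.12 Å; it is 2.38 Å in the starting form and 2.00 Å in the final form. The guess of 2.21 Å for Rh4-C5 at the saddle ended up 0.09 Å too long. Where is the proton on its way across? In the starting form C5-H5 is 1.08 Å, at the top of the barrier 1.35 Å. For C5-H5 at the saddle point the guess, 1.35 Å, equals what was computed. H5-O6 is 1.26 Å at the top of the barrier and 0.99 Å in the final form. At the saddle point the proton is thus closer to oxygen, so the guess that kept it closer to carbon did not hold. The angle C5-H5-O6 is 176° at the top of the barrier. What of the atoms that stay on the metal? In the starting form Rh4-O2 is 2.03 Å, at the top of the barrier 2.07 Å, in the final form 2.14 Å. At the top of the barrier Rh4-N3 is 2.19 Å; it is 2.18 Å in the starting form and 2.20 Å in the final form. In the final form Rh4, N3, C5 and the two carbons between them make up a five-membered ring. At the top of the barrier the angle N3-Rh4-C5 is 78°, in the final form 77°.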